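I look first at what sits on the reacting atoms in `CC/[CH:6]=[S+:7]/[O-:4].FC(F)(F)[C:9]#[CH:5]>>CC[C@@H:6]1[S:7][O:4][CH:5]=[C:9]1C(F)(F)F`. C6 carries the ethyl group and one hydrogen, and it is doubly bonded to S7. S7 bears the formal positive charge and is joined to O4, which bears the formal negative charge. On the other partner, C9 carries the trifluoromethyl group and C5 carries only a hydrogen. C9 and C5 are triply bonded. Two bonds form: C6-C9 and O4-C5. C6-S7 drops to a single bond. So a ring of five atoms closes, with C5 and C9 joined by a double bond in the product. As drawn, from left to right, this step is a 1,3-dipolar cycloaddition of a sulfine (a thiocarbonyl oxide) to an alkyne.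

What could be foreseen from these structures alone? The forecaster reasoned that the trifluoromethyl group would lower the alkyne orbitals and speed the addition. It reasoned that the ethyl group would raise the orbitals of the dipole and help the same interaction. It assumed that the entropy penalty would stay out of the electronic energy. On the energy of reaction, the forecaster argued that two new sigma bonds would replace a weak carbon-sulfur pi bond and an alkyne pi bond. It thought that the weak sulfur-oxygen single bond and the ring double bond of the product would hold the release of energy back.

I need an energy now. Barriers are counted from the separated molecules; unless something else is named they are given in electronic energy, in the gas phase, at ωB97M-V/def2-TZVP//B3LYP-D3(BJ)/def2-SVP. I start from the bare saddle point, which stands at a 16.2 kcal/mol barrier in electronic energy above the separated molecules at ωB97M-V/def2-TZVP//B3LYP-D3(BJ)/def2-SVP in the gas phase. The blind forecast of 17.0 kcal/mol for the barrier in electronic energy above the separated molecules at ωB97M-V/def2-TZVP//B3LYP-D3(BJ)/def2-SVP in the gas phase came out 0.8 kcal/mol too high, which counts as a hit.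

I add the zero-point energy and get a 17.2 kcal/mol barrier in electronic energy with zero-point energy above the separated molecules at ωB97M-V/def2-TZVP//B3LYP-D3(BJ)/def2-SVP in the gas phase. Enthalpy comes next, with a 16.8 kcal/mol barrier in enthalpy above the separated molecules at ωB97M-V/def2-TZVP//B3LYP-D3(BJ)/def2-SVP in the gas phase. Free energy brings a 29.1 kcal/mol barrier in free energy (harmonic, 1 atm) above the separated molecules at ωB97M-V/def2-TZVP//B3LYP-D3(BJ)/def2-SVP in the gas phase. The soft vibrations need a decision. The treatment of low modes after Grimme gives each vibration an entropy between that of a harmonic oscillator and that of a free rotor, the closer to the rotor the softer the vibration, while zero-point energy and enthalpy stay harmonic. With that treatment I get a 30.0 kcal/mol barrier in free energy (low modes after Grimme, 1 atm) above the separated molecules at ωB97M-V/def2-TZVP//B3LYP-D3(BJ)/def2-SVP in the gas phase. Changing the standard state gives a 28.1 kcal/mol barrier in free energy (low modes after Grimme, 1 M) above the separated molecules at ωB97M-V/def2-TZVP//B3LYP-D3(BJ)/def2-SVP in the gas phase. The harmonic treatment at that standard state gives a 27.2 kcal/mol barrier in free energy (harmonic, 1 M) above the separated molecules at ωB97M-V/def2-TZVP//B3LYP-D3(BJ)/def2-SVP in the gas phase.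

Now I keep the geometries and change the level. On the geometries optimised at B3LYP-D3(BJ)/def2-SVP, the saddle point's and those of the minima on both sides, the barrier in electronic energy above the separated molecules in the gas phase comes to 5.6 kcal/mol at B3LYP-D3(BJ)/def2-SVP, 14.4 kcal/mol at B3LYP-D3(BJ)/def2-TZVP, 10.4 kcal/mol at M06-2X/6-311+G(d,p), 5.2 kcal/mol at PBE0-D3(BJ)/def2-SVP and 16.2 kcal/mol at ωB97M-V/def2-TZVP. I take each shift against the geometry's own level. Set against B3LYP-D3(BJ)/def2-SVP, B3LYP-D3(BJ)/def2-TZVP//B3LYP-D3(BJ)/def2-SVP raises the barrier, counted from the separated molecules, by 8.8 kcal/mol, both in electronic energy in the gas phase. Then, set against B3LYP-D3(BJ)/def2-SVP, M06-2X/6-311+G(d,p)//B3LYP-D3(BJ)/def2-SVP raises the barrier, counted from the separated molecules, by 4.8 kcal/mol, both in electronic energy in the gas phase. And set against B3LYP-D3(BJ)/def2-SVP, PBE0-D3(BJ)/def2-SVP//B3LYP-D3(BJ)/def2-SVP moves the barrier, counted from the separated molecules, by 0.4 kcal/mol, which counts as about the same, both in electronic energy in the gas phase.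

Where does the step lead? The path ends at a reaction energy of -54.7 kcal/mol in electronic energy between the minima at the two ends of the path at ωB97M-V/def2-TZVP//B3LYP-D3(BJ)/def2-SVP in the gas phase. The geometry's own level gives a reaction energy of -65.2 kcal/mol in electronic energy between the minima at the two ends of the path at B3LYP-D3(BJ)/def2-SVP in the gas phase. The relaxed molecules show a reaction energy of -60.4 kcal/mol in electronic energy between the separate, relaxed molecules of the two sides at ωB97M-V/def2-TZVP//B3LYP-D3(BJ)/def2-SVP in the gas phase. The blind forecast of -32.0 kcal/mol for the reaction energy in electronic energy between the separate, relaxed molecules of the two sides at ωB97M-V/def2-TZVP//B3LYP-D3(BJ)/def2-SVP in the gas phase came out 28.4 kcal/mol too high.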